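`C/[CH:3]=[CH:7]/CO.C[C:4](=[O:5])[O:10][OH:2]>>C[C@@H:3]1[C@@H:7](CO)[O:2]1.C[C:4]([OH:5])=[O:10]`

`C/[CH:3]=[CH:7]/C.C[C:4](=[O:5])[O:10][OH:2]>>C[C@@H:3]1[C@@H:7](C)[O:2]1.C[C:4]([OH:5])=[O:10]`

Each of the two reactions drawn here, read from left to right, is an epoxidation of an alkene by a peracid (the Prilezhaev reaction).

In both reactions the oxidant is peracetic acid, in which C4 carries a methyl group, a double bond to O5 and a single bond to O10, while O10 is joined to O2, which bears H2. Both alkenes have a double bond between C3 and C7, and C3 carries a methyl group. The bond changes are the same in the hydroxymethyl member and the methyl member. C3-O2 and C7-O2 form, and O2-O10 breaks, so O2 passes from the peracid to the alkene. O2-H2 breaks and H2-O5 forms, so H2 passes to the carbonyl oxygen. C3-C7 drops to a single bond, C4-O5 drops to a single bond, and O10-C4 rises to a double bond. The one group that is changed stands on C7, an atom that gains a bond to O2: the hydroxymethyl member has a hydroxymethyl group there, the methyl member a methyl group. Each member gives an epoxide, a three-membered ring of two carbons and one oxygen. The ring of the hydroxymethyl member bears one methyl group and one hydroxymethyl group, that of the methyl member two methyl groups. The second product of each member is acetic acid.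

Each structure is the one optimised in the gas phase, with the solvent model added by a single-point calculation; a gap is called only where it is larger than 1.0 kcal/mol; the two barriers have the same kind of zero: the separated molecules; the barriers are given in electronic energy, all of them at B3LYP-D3(BJ)/def2-SVP. The barriers in the gas phase are 6.9 kcal/mol for the hydroxymethyl member and 10.5 kcal/mol for the methyl member: the two lie 3.6 kcal/mol apart, and the hydroxymethyl member has the lower barrier. The hydroxymethyl member comes to a barrier of 7.2 kcal/mol in a conductor-like polarizable continuum model of toluene, the methyl member to one of 9.4 kcal/mol, a gap of 2.2 kcal/mol with the hydroxymethyl member as the lower. The change from the gas phase to the conductor-like model of toluene moves the hydroxymethyl member's barrier by +0.3 kcal/mol and the methyl member's by -1.1 kcal/mol: the gap (the methyl member's barrier less the hydroxymethyl member's) goes from +3.6 kcal/mol to +2.2 kcal/mol and so moves by 1.4 kcal/mol. With 549 pairs of 402 reactions of this class counted, 0.8 kcal/mol is the median size of a barrier's move and 0.3 kcal/mol that of a gap's; eight of ten gaps move by 0.7 kcal/mol or less; of the 388 pairs whose gap is called in the gas phase, the order in the conductor-like model of toluene is the same in 357, the reverse in none and too close to call in 31; this pair is among those counted. When a further pair of the class is taken up, the estimate of the gap in the conductor-like model of toluene is the gap in the gas phase, to within 0.7 kcal/mol in eight cases of ten; against a gap's 0.3 kcal/mol, a barrier's own median move is 0.8 kcal/mol: twice as much or more; how true the continuum model is lies outside these numbers. Here the gap moves by 1.4 kcal/mol, which is beyond the allowance of 0.7 kcal/mol; the hydroxymethyl member has the lower barrier in the gas phase and in the conductor-like model of toluene alike: the order holds.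

How often such an estimate holds was counted on some computed cases of the class; for further cases it may hold less often.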